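The ring in which the bonds change at the saddle point of `CC(=O)[N-:5]/[N+:7](C)=[N:2]/C.C[C:3](CC#N)=[CH2:4]>>CC(=O)[N:5]1[N:7](C)[N:2](C)[CH2:4][C@:3]1(C)CC#N` has five atoms: N5, N7, N2, C4 and C3. Three of these atoms come from `C/[N:2]=[N+:7](\C)[N-:5]C(C)=O`, a chain of three nitrogens. N5 carries the acetyl group and a formal negative charge, N7 in the middle carries a methyl group and a formal positive charge, and N2 at the other end carries a methyl group and is drawn double-bonded to N7. The remaining two atoms come from `[CH2:4]=[C:3](C)CC#N`: C4 is the methylene end of the carbon-carbon double bond, and C3 is its inner carbon, which bears a methyl group and a cyanomethyl group. Reading across the arrow, each end of the nitrogen chain takes one alkene carbon. N2 is joined to C4, so the methylene carbon comes to stand between N2 and C3. N5 is joined to C3, so the carbon with the two substituents comes to stand next to the acetylated nitrogen. Two bonds form, N2-C4 and N5-C3. N2-N7 drops to a single bond, and C4-C3 drops to a single bond. N7-N5 is drawn single on both sides of the arrow. In `CC(=O)[N:5]1[N:7](C)[N:2](C)[CH2:4][C@:3]1(C)CC#N` the formal charges on N5 and N7 are gone, and C3 is a stereocentre drawn with one configuration. The saddle point under discussion is the endo one.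

Each number in a solvent rests on single points at the gas-phase geometries, in electronic energy at B3LYP-D3(BJ)/def2-SVP, and is set against the gas phase; the barrier is counted from the complex of the two partners; up to 0.5 kcal/mol counts as about the same. For this saddle point the calculation finds a barrier of 18.1 kcal/mol in the gas phase. The cyano group stands on the methylene of the side chain at C3, outside the reacting atoms. Acetonitrile lowers the barrier by 1.2 kcal/mol in the conductor-like model and lowers it by 1.1 kcal/mol in SMD. The acetyl group on N5 also stands outside the reacting atoms. Toluene lowers the barrier by 0.5 kcal/mol in the conductor-like model and lowers it by 0.6 kcal/mol in SMD: the first counts as about the same as in the gas phase. The methyl groups on N7 and N2 stay on those atoms across the arrow. In the conductor-like model the barrier comes out 0.7 kcal/mol lower in acetonitrile than in toluene. The charges are IAO charges. The labelled atoms are N5, the acetylated nitrogen; N7, the middle nitrogen; N2, the methylated nitrogen at the other end of the chain; C3, the alkene carbon with the two substituents; and C4, the methylene end: at them N2-C4 and N5-C3 form, N2-N7 drops to a single bond and C4-C3 drops to a single bond. Signs aside, the labelled atoms bear 0.36 e less charge at the transition state than at the reactant end of the path. In every 100 steps computed alike whose labelled atoms bear over 0.10 e less charge, signs aside, at the transition state, acetonitrile in the conductor-like model lowers the barrier in 31, raises it in 34 and leaves it about the same in 35: this step belongs to the 31 with the lower barrier; in SMD acetonitrile lowers this step's barrier.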